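`C1COC([CH2:4][OH:8])O1.C1CC1[N:2]=[CH2:7]`

As drawn, the reacting carbon C4 of the alcohol `[OH:8][CH2:4]C1OCCO1` carries the oxygen O8, the hydrogen H4 and a 1,3-dioxolan-2-yl group, whose attached carbon bears two ring oxygens. The imine `[CH2:7]=[N:2]C1CC1` has a cyclopropyl group on N2 and a methylene end at C7. The whole step is drawn as `C1COC([CH2:4][OH:8])O1.C1CC1[N:2]=[CH2:7]>>C1COC([CH:4]=[O:8])O1.C1CC1[NH:2][CH3:7]`. H4 moves from C4 to C7, and H8 moves from O8 to N2. Two bonds form, H4-C7 and H8-N2, and two break, H4-C4 and O8-H8. On the drawn structures, C4-O8 rises to a double bond and C7-N2 drops to a single bond.

The second member starts from `COC([CH2:4][OH:8])OC`, with a dimethoxymethyl group on C4 in place of the ring. The imine stays as it was. The change therefore sits on C4, an atom that loses a bond. The two oxygens of the group are bonded to the carbon next to C4, and neither is a reacting atom. In the ring, two carbons tie these oxygens to each other; in the dimethoxymethyl group, each oxygen carries its own methyl. What does this change do to the barrier? Which of the four bonds differ at the transition state, and where does the step end?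

The setting, unless another is named: electronic energy, ωB97M-V/def2-TZVP//B3LYP-D3(BJ)/def2-SVP, the gas phase, with a barrier measured from the separated molecules. In the calculation, from the 1,3-dioxolan-2-yl member to the dimethoxymethyl member the barrier in electronic energy above the separated molecules at ωB97M-V/def2-TZVP//B3LYP-D3(BJ)/def2-SVP in the gas phase goes up by 2.6 kcal/mol, from 29.7 kcal/mol to 32.3 kcal/mol.

By bond order is meant the Wiberg bond order in the IAO basis, at B3LYP-D3(BJ)/def2-SVP. The group stands on C4. The bond to ask about next is H4-C4, and with it H4-C7, the bond that takes over H4. The saddle points show 1.53 Å for H4-C7 and 1.13 Å for H8-N2 and 1.27 Å for H4-C4 and 1.39 Å for O8-H8 at the transition state of the 1,3-dioxolan-2-yl member, against 1.50 Å for H4-C7 and 1.12 Å for H8-N2 and 1.28 Å for H4-C4 and 1.43 Å for O8-H8 at the transition state of the dimethoxymethyl member. How do these two bonds stand relative to each other? At the transition state of the 1,3-dioxolan-2-yl member, H4-C4 and H4-C7 are about equally far along, and at the transition state of the dimethoxymethyl member, H4-C4 and H4-C7 are about equally far along.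

Then comes the hydrogen on oxygen. How does O8-H8 compare with H4-C4? O8-H8 is further along than H4-C4 at the transition state of the 1,3-dioxolan-2-yl member, and O8-H8 is further along than H4-C4 at the transition state of the dimethoxymethyl member. And how does it compare with H8-N2, the bond that receives H8? At the transition state of the 1,3-dioxolan-2-yl member, O8-H8 and H8-N2 are about equally far along, and at the transition state of the dimethoxymethyl member, O8-H8 and H8-N2 are about equally far along.

Set side by side, the two members are about the same in the H4-C7 distance, the H8-N2 distance, the H4-C4 distance, the share of its change in bond order that H4-C7 has made, the share of its change in bond order that H8-N2 has made, the share of its change in bond order that H4-C4 has made and the share of its change in bond order that O8-H8 has made, all at the transition state. The remaining distance is O8-H8, and O8-H8 at the transition state of the dimethoxymethyl member, 1.43 Å, is longer than that bond at the transition state of the 1,3-dioxolan-2-yl member, 1.39 Å. Along the path, the transition state is central in both members. As for where the step ends, the reaction energy in electronic energy between the separate, relaxed molecules of the two sides at ωB97M-V/def2-TZVP//B3LYP-D3(BJ)/def2-SVP in the gas phase for the dimethoxymethyl member, -1.5 kcal/mol, is lower than that for the 1,3-dioxolan-2-yl member, -0.3 kcal/mol. Returning to the two barriers, the barrier in electronic energy above the separated molecules at B3LYP-D3(BJ)/def2-SVP in the gas phase for the 1,3-dioxolan-2-yl member, 18.8 kcal/mol, is lower than that for the dimethoxymethyl member, 20.9 kcal/mol.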